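`COC(OC)[C@H:5]([CH:3]=[CH2:9])[O:1][C:6](C)=[NH:2]`

C5 bears O1, a hydrogen, the alkene carbon C3 and a carbon with two methoxy groups. C9 is the methylene end of that alkene. C6 bears O1, a methyl group and a double bond to N2, which carries one hydrogen. The reaction as drawn is `COC(OC)[C@H:5]([CH:3]=[CH2:9])[O:1][C:6](C)=[NH:2]>>COC(OC)/[CH:5]=[CH:3]\[CH2:9][NH:2][C:6](C)=[O:1]`.

What happens to these atoms? As drawn, from left to right, this step is a [3,3]-sigmatropic rearrangement of an allylic imidate to an amide (the Overman type). N2-C9 forms and O1-C5 breaks. C6-O1 rises to a double bond and N2-C6 drops to a single bond. C5-C3 rises to a double bond and C3-C9 drops to a single bond. In the calculation, the six atoms O1, C5, C3, C9, N2 and C6 form a ring at the saddle point, and that ring is a chair.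

What would the structures alone lead one to expect? The forecaster reasoned that the amide should lie clearly below the imidate. It reasoned that the new carbon-oxygen double bond should be stronger than the carbon-nitrogen double bond it replaces. The forecaster expected the internal alkene of the product to add further stabilisation. The forecaster thought the substituent on C5 would raise the barrier somewhat above that of a simple imidate.

How high is the saddle point? Energies are given in electronic energy at ωB97M-V/def2-TZVP//B3LYP-D3(BJ)/def2-SVP in the gas phase and a barrier is counted from the reactant at its lowest located minimum, unless something else is named. This step faces a 38.7 kcal/mol barrier in electronic energy above the reactant at its lowest located minimum at ωB97M-V/def2-TZVP//B3LYP-D3(BJ)/def2-SVP in the gas phase. The blind forecast of 29.0 kcal/mol for the barrier in electronic energy above the reactant at its lowest located minimum at ωB97M-V/def2-TZVP//B3LYP-D3(BJ)/def2-SVP in the gas phase came out 9.7 kcal/mol too low.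

Does that figure hold its place when the kind of energy is changed? Zero-point energy brings a 38.0 kcal/mol barrier in electronic energy with zero-point energy above the reactant at its lowest located minimum at ωB97M-V/def2-TZVP//B3LYP-D3(BJ)/def2-SVP in the gas phase. Next comes a 37.6 kcal/mol barrier in enthalpy above the reactant at its lowest located minimum at ωB97M-V/def2-TZVP//B3LYP-D3(BJ)/def2-SVP in the gas phase. The free energy of activation is the free-energy difference between the saddle point and the reactant, with thermal and entropic terms included. The harmonic treatment gives a 38.9 kcal/mol barrier in free energy (harmonic, 1 atm) above the reactant at its lowest located minimum at ωB97M-V/def2-TZVP//B3LYP-D3(BJ)/def2-SVP in the gas phase. The low modes after Grimme give a 38.6 kcal/mol barrier in free energy (low modes after Grimme, 1 atm) above the reactant at its lowest located minimum at ωB97M-V/def2-TZVP//B3LYP-D3(BJ)/def2-SVP in the gas phase. The other standard state brings a 38.6 kcal/mol barrier in free energy (low modes after Grimme, 1 M) above the reactant at its lowest located minimum at ωB97M-V/def2-TZVP//B3LYP-D3(BJ)/def2-SVP in the gas phase.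

What does the electronic method do to the barrier? Level after level on the same structures (the saddle point and the minima on both sides, from B3LYP-D3(BJ)/def2-SVP), the barrier in electronic energy above the reactant at its lowest located minimum in the gas phase reads 33.1 kcal/mol at B3LYP-D3(BJ)/def2-SVP, 38.8 kcal/mol at M06-2X/6-311+G(d,p), 40.2 kcal/mol at M06-2X/def2-TZVP, 39.1 kcal/mol at ωB97X-D/def2-TZVP and 38.7 kcal/mol at ωB97M-V/def2-TZVP.

Does a surrounding medium move it? Going from the gas phase to the SMD (solvation model based on density) continuum model of acetonitrile at B3LYP-D3(BJ)/def2-SVP, in electronic energy, moves the barrier, counted from the reactant at its lowest located minimum, by 0.1 kcal/mol: the two values count as about the same. Likewise, going from the gas phase to the SMD (solvation model based on density) continuum model of toluene at B3LYP-D3(BJ)/def2-SVP, in electronic energy, moves the barrier, counted from the reactant at its lowest located minimum, by 0.6 kcal/mol: the two values count as about the same.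

Where does the step lead? The step has a -18.2 kcal/mol reaction energy in electronic energy between the minima at the two ends of the path at ωB97M-V/def2-TZVP//B3LYP-D3(BJ)/def2-SVP in the gas phase. The blind forecast of -16.0 kcal/mol for the reaction energy in electronic energy between the reactant and the product, each at its lowest located minimum at ωB97M-V/def2-TZVP//B3LYP-D3(BJ)/def2-SVP in the gas phase came out 2.6 kcal/mol too high.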